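Look with me at the drawing: `COC(=O)C[N+:7](=[CH2:2])[O-:4].C1C[CH:8]=[CH:5]O1>>COC(=O)C[N:7]1[CH2:2][C@H:8]2CCO[C@H:5]2[O:4]1`. As drawn, from left to right, this step is a 1,3-dipolar cycloaddition of a nitrone to an alkene. What sits at the reacting atoms of the nitrone `[CH2:2]=[N+:7]([O-:4])CC(=O)OC`? C2 is a methylene end, with two hydrogens and a double bond to N7. N7 carries the formal positive charge and O4 the formal negative one, and N7 also bears a methylene group that carries a methyl ester. Now turn to the alkene `[CH:8]1=[CH:5]OCC1`: you have a ring of five atoms, one of them oxygen. C5 is bonded to that ring oxygen and C8 to a ring methylene, and each of these two alkene carbons has one hydrogen. Which bonds change? C2-C8 forms and O4-C5 forms, two new bonds. C2-N7 drops to a single bond, and C8-C5 drops to a single bond. What do you get in `COC(=O)C[N:7]1[CH2:2][C@H:8]2CCO[C@H:5]2[O:4]1`? A ring of five atoms, N7, C2, C8, C5 and O4, shares C8-C5 with the oxygen ring. C5 has two oxygens on it, O4 and the ring oxygen, and N7 and O4 carry no formal charge. Each barrier stands above the separated molecules; nothing was optimised in a solvent model: the gas-phase geometries are kept, and the energy in such a model is computed on them as they are; one level serves throughout, B3LYP-D3(BJ)/def2-SVP, and the energies are electronic. The transition state computed for this step is the endo one. This step's barrier stands at 6.4 kcal/mol in the gas phase and at 9.2 kcal/mol in a conductor-like polarizable continuum model of acetonitrile: the change of medium shifts the barrier by +2.8 kcal/mol. In the class as counted, 489 steps, the median shift of the barrier is +3.0 kcal/mol; eight of ten lie between +1.6 kcal/mol and +4.4 kcal/mol; this step, itself counted, lies within that span. When a further step of the class is taken up, the class's rule gives that step's barrier in the conductor-like model of acetonitrile as the one in the gas phase plus 3.0 kcal/mol; the margin on that is 1.4 kcal/mol (so far does the span reach from its median); the margin is on the shift alone, not on how true the continuum model is. On the present step 6.4 kcal/mol plus 3.0 kcal/mol comes out at 9.4 kcal/mol; the barrier computed in the conductor-like model of acetonitrile is 9.2 kcal/mol; the gap, 0.2 kcal/mol, lies inside the margin; with nothing added the gap would be 2.8 kcal/mol. With the geometries unchanged, a better level, ωB97M-V/def2-TZVP, gives this step a gas-phase barrier of 13.4 kcal/mol.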